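`CC[C@@:5]1(c2ccc([N+](=O)[O-])cc2)[CH2:3][C:1](=O)[O:7]1`

C3-C1 and C5-O7 are the bonds at issue in `CC[C@@:5]1(c2ccc([N+](=O)[O-])cc2)[CH2:3][C:1](=O)[O:7]1>>CC[C:5](c1ccc([N+](=O)[O-])cc1)=[CH2:3].O=[C:1]=[O:7]`. The reactant is a cyclic ester built on a four-membered ring, and going round that ring the atoms run C5, C3, C1, O7, with O7 closing back onto C5. C1 is the carbonyl carbon and carries the one oxygen outside the ring, double-bonded. C3 is a bare methylene, with two hydrogens and no other group. C5 is the stereocentre of the molecule: besides its ring bonds it carries an ethyl group and a phenyl ring with a nitro group para to the point of attachment. Both bonds named at the start break, which takes the four-membered ring apart into two separate molecules. One is an alkene: C3-C5 rises to a double bond, with C3 now a terminal methylene end and C5 an alkene carbon with no stereocentre left. The other is carbon dioxide: O7-C1 rises to a double bond, and C1 now bears two oxygens and no carbon.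

For this reaction's class there is a card (the numbers of one class's reactions, counted together), made from 33 reactions that we computed ourselves; as drawn, each is a loss of carbon dioxide from a beta-lactone ([2+2] cycloreversion to an alkene); without exception they start from a 4,4-disubstituted, 3-substituted, 4-substituted or 3,3,4-trisubstituted beta-lactone. All energies here are electronic, at ωB97M-V/def2-TZVP//B3LYP-D3(BJ)/def2-SVP in the gas phase, and a barrier is measured from the minimum at the reactant end of the path. On the card the middle eight tenths of the barriers run from 34.9 kcal/mol to 47.1 kcal/mol, around a median of 41.7 kcal/mol. With each member left out in turn, the median of the others misses its barrier by 3.9 kcal/mol on the mean and comes within two kcal/mol for 21% of them. Estimated from the other members alone, this reaction's barrier is 41.7 kcal/mol. The barrier that the calculation finds for this reaction is 37.2 kcal/mol. Of the card's barriers eight in ten fill a range, and this one lies inside it. The estimate came out 4.5 kcal/mol too high, a miss larger than the card's mean error of 3.9 kcal/mol. At the saddle point, the card has C3-C1 between 1.68 Å and 1.75 Å in eight of ten reactions and estimates 1.73 Å; calculated: 1.72 Å; the card has C5-O7 between 2.19 Å and 2.30 Å in eight of ten reactions and estimates 2.22 Å; calculated: 2.26 Å.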